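The forecaster thought at once of an expensive rearrangement. I retrace that thought, then I test it.

I begin with what is drawn. The reactant is `C/[C:6](N)=[CH:9]/C[C:5](=O)[NH2:7]`. The product is `C[C:6](N)([C@@H:9]1C[C:5]1=O)[NH2:7]`. C9 is one end of a carbon-carbon double bond, and C6 is the other end. C6 carries a methyl group and an amino group. One methylene carbon separates C9 from C5. C5 is the carbonyl carbon, and it carries N7 as a primary amino group.

Now the changes. C5-C9 forms, so a ring of three carbons closes. C6-N7 forms, so C6 ends with two amino groups. C5-N7 breaks. The carbonyl oxygen stays on C5. The four reacting atoms C5, C9, C6 and N7 make a ring of four atoms at the transition state.

What did the forecaster make of this? The forecaster reasoned that the bond from the carbonyl carbon to nitrogen would be costly to break. It reasoned that the double bond next to the amino group would give up its conjugation as C6 becomes tetrahedral. The forecaster judged the small cyclic ketone and the carbon with two amino groups to be poor compensation. A tall barrier was therefore expected. The forecaster argued that a reaction so costly should put its transition state near the product side. The new carbon-carbon bond was expected to be substantially made there. The bond to the leaving nitrogen was expected to be considerably stretched, since the forecaster thought that the ring could close only once the nitrogen had moved aside.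

I turn to the geometry of the saddle point. The calculation gives lengths of 1.69 Å for C5-C9 and 1.90 Å for C6-N7 and 1.55 Å for C5-N7 at the transition state. For reference I take the ends of the path. The calculation places C5-N7 measuring 1.36 Å at the reactant end of the path. It places C5-C9 measuring 1.47 Å at the product end of the path, and C6-N7 measuring 1.48 Å.

How far has each bond gone? One convention is needed here: by bond order is meant the Wiberg bond order in the IAO basis, by charge the IAO charge, at B3LYP-D3(BJ)/def2-SVP. By that count, C5-C9 has made 66% of its change in bond order at the transition state. Next, C6-N7 has made 50% of its change in bond order. Then C5-N7 has made 36% of its change in bond order. As an overall figure, on average the three forming and breaking bonds stand at 51% of their change in bond order. On the two bonds at C5, at the transition state, C5-N7 is less advanced than C5-C9. On their sequence, along the path C5-C9 changes before C5-N7. So the forecaster's guess that the nitrogen would have to move aside first does not hold. On the profile, the path has a single stage.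

I check the double bond as well. The calculation finds a bond order of 1.06 for C6-C9 at the transition state.

A look at the charges. The calculation puts a charge of 0.11 e on C6 at the reactant end of the path, and then a charge of 0.28 e on C6 at the transition state. On the other alkene carbon it puts a charge of -0.23 e on C9 at the reactant end of the path, and then a charge of -0.29 e on C9 at the transition state.

Now I need energies, and a convention for them: the level is ωB97M-V/def2-TZVP//B3LYP-D3(BJ)/def2-SVP in the gas phase and the energies are given in electronic energy, unless something else is named; a barrier is counted from the minimum at the reactant end of the path. The calculation gives a barrier of 74.6 kcal/mol in electronic energy above the minimum at the reactant end of the path at ωB97M-V/def2-TZVP//B3LYP-D3(BJ)/def2-SVP in the gas phase. I ask whether the functional matters, and the same saddle point gives a barrier in electronic energy above the minimum at the reactant end of the path in the gas phase of 75.5 kcal/mol at B3LYP-D3(BJ)/def2-SVP, 75.1 kcal/mol at M06-2X/def2-TZVP and 74.6 kcal/mol at ωB97M-V/def2-TZVP. For the whole step the calculation gives a reaction energy of 43.2 kcal/mol in electronic energy between the minima at the two ends of the path at ωB97M-V/def2-TZVP//B3LYP-D3(BJ)/def2-SVP in the gas phase.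

I go through the items one at a time. On the height of the barrier, the blind forecast of 56.0 kcal/mol for the barrier in electronic energy above the minimum at the reactant end of the path at ωB97M-V/def2-TZVP//B3LYP-D3(BJ)/def2-SVP in the gas phase came out 18.6 kcal/mol too low. On the place of the saddle point along the path, the blind forecast that the transition state would be late does not hold: the saddle point is central. On the forming carbon-carbon bond, the blind forecast of 2.05 Å for C5-C9 at the transition state came out 0.36 Å too long. On the breaking bond to nitrogen, the forecast of 1.85 Å for C5-N7 came out 0.30 Å too long.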